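`CC1(C)CC(=O)[N-:1]/[N+:2]1=[CH:8]/C.C[N:6]=[CH2:3]`

Start with what sits on the atoms that react. The left-hand partner is a five-membered ring in which N1 carries the negative charge and is bonded to a carbonyl carbon, while N2 carries the positive charge and is bonded to a carbon with two methyl groups. N2 is double-bonded to C8, outside the ring, and C8 bears one methyl group and one hydrogen. The right-hand partner has a methylene end, C3, double-bonded to N6, and N6 bears one methyl group. As drawn, the reaction reads `CC1(C)CC(=O)[N-:1]/[N+:2]1=[CH:8]/C.C[N:6]=[CH2:3]>>CC1(C)CC(=O)[N:1]2[N:2]1[C@@H:8](C)[CH2:3][N:6]2C`

As drawn, from left to right, this step is a 1,3-dipolar cycloaddition of an azomethine imine to an imine. This way round is one of two ways in which these two partners could add; calculation alone does not settle which way such partners take in an experiment.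

N1, N2 and C8 make a three-atom unit with N2 in the middle, and N1 and C8 are its two ends. C3 and N6 are the two ends of the double bond in the partner. In the way round drawn here, C8 meets C3 and N1 meets N6. C8-C3 forms and N1-N6 forms. C8-N2 drops to a single bond, and C3-N6 drops to a single bond. The drawn product has two five-membered rings that share the bond between the two ring nitrogens. The transition state followed in the calculation has the exo shape.

As a chemist planning this step, I want to know how high the pass is, and what the two new bonds do on the way. Unless something else is named, barriers are counted from the complex of the two partners and given in electronic energy, in the gas phase, at B3LYP-D3(BJ)/def2-SVP. Bond orders are Wiberg bond orders in the IAO basis and charges are IAO charges.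

Look at the two pairs of atoms that have to join, C8 with C3 and N1 with N6. 3% of the way along the stretch of the path in which the bonds change, the electronic energy at B3LYP-D3(BJ)/def2-SVP in the gas phase lies 6.3 kcal/mol above the complex of the two partners; C8-C3 measures 2.58 Å (bond order 0.07), N1-N6 measures 2.58 Å (0.05).

How high is the pass? The calculation finds a barrier that comes to 17.9 kcal/mol above the complex of the two partners, in electronic energy at B3LYP-D3(BJ)/def2-SVP in the gas phase. Beside it stands a barrier that comes to 21.1 kcal/mol above the complex of the two partners, in electronic energy at ωB97M-V/def2-TZVP//B3LYP-D3(BJ)/def2-SVP in the gas phase.

Where does the transition state lie? The transition state is reached at 41% of the stretch of the path in which the bonds change. How far have the two forming bonds come there? At the transition state the two forming bonds stand, on average, at 42% of their change in bond order; under 40% counts as early and over 60% as late, so it is central; the per cent of the stretch measures something else, the place on the way.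

Do the two bonds change together or one after the other? Along the path C8-C3 changes before N1-N6. C8-C3 has made half of its change by 39% of the stretch of the path in which the bonds change, and N1-N6 has made half of its change by 58% of that stretch. The path has a single stage.

Turn once more to C8-C3 and N1-N6. 75% of the way along the stretch of the path in which the bonds change, the electronic energy at B3LYP-D3(BJ)/def2-SVP in the gas phase lies 6.2 kcal/mol above the complex of the two partners; C8-C3 measures 1.59 Å (bond order 0.92), N1-N6 measures 1.78 Å (0.71). At 75% of that stretch the path is not yet at its end: the energy there lies 11.0 kcal/mol above the minimum at the product end of the path. The step has a reaction energy of -4.8 kcal/mol between the minima at the two ends of the path, in electronic energy at B3LYP-D3(BJ)/def2-SVP in the gas phase.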